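`CO[C:7]1=[CH:2][C@H:5](O[Si](C)(C)C)[C:8]1=O`

Two oxygen groups sit on this small ring, one on each side of the ketone carbon. C7 carries a methoxy group and is joined to C2, which carries one hydrogen, by the ring double bond. C5 carries one hydrogen and a trimethylsilyloxy group, and it is the one stereocentre in the molecule. C8 is the ketone carbon, with its oxygen doubly bound, and it stands between C5 and C7. The starting material is `COC1=C[C@H](O[Si](C)(C)C)C1=O`, or with its reacting atoms labelled, `CO[C:7]1=[CH:2][C@H:5](O[Si](C)(C)C)[C:8]1=O`. The ring has four carbon atoms and holds one carbon-carbon double bond.

The whole change, as drawn, is `CO[C:7]1=[CH:2][C@H:5](O[Si](C)(C)C)[C:8]1=O>>CO[C:7](/[CH:2]=[CH:5]/O[Si](C)(C)C)=[C:8]=O`. No atom leaves and none is added, so the product `CO[C:7](=[C:8]=O)/[CH:2]=[CH:5]/O[Si](C)(C)C` is an isomer of the starting material. C8-C5 breaks, and no new bond forms between atoms that were apart. C8-C7 rises to a double bond, C2-C5 rises to a double bond, and C7-C2 drops to a single bond. The result is an open chain. The methoxy group stays on C7, which now stands inside the chain between C8 and C2. The ketone oxygen stays on C8, now the end of the chain, a carbon with two double bonds, one to C7 and one to its oxygen. C2 keeps its hydrogen. The trimethylsilyloxy group stays on C5, at the other end of the chain, and C5 keeps its hydrogen too, but it is no longer a stereocentre. As drawn, C7 and the silyloxy oxygen lie on opposite sides of the C2-C5 double bond.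

As drawn, this reaction is an electrocyclic ring opening of a cyclobutenone to a vinylketene; a card of that class is counted over 35 such reactions that we have computed ourselves, each with a path that joins its two ends; all of them have a group bound through O, N, S or Se as their varied group, and have 12 to 16 non-hydrogen atoms in all. At ωB97M-V/def2-TZVP//B3LYP-D3(BJ)/def2-SVP in the gas phase, all energies are electronic; a barrier counts from the minimum at the reactant end of the path. The card's barriers have a median of 28.8 kcal/mol; eight of ten lie between 22.3 kcal/mol and 35.6 kcal/mol. Tried on its own members, each left out in turn, the median of the others misses the calculated barrier by 4.4 kcal/mol on the mean; 31% of these estimates lie within two kcal/mol. Made without this reaction, the estimate is 28.7 kcal/mol. Its calculated barrier is 29.3 kcal/mol. That lies inside the span of the card's middle eight tenths. The estimate missed by 0.6 kcal/mol, too low; that is smaller than the card's mean error of 4.4 kcal/mol. At the saddle point, for C8-C5 the card's middle eight tenths run from 2.11 Å to 2.20 Å, the card's estimate is 2.15 Å, the calculated length 2.18 Å. By how far its bonds have changed, this is a late transition state.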